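Let us start with what is drawn. The reactant is `[H]/N=[CH:7]/[NH:2][C:3](N)=[O:5]`, and the whole step is `[H]/N=[CH:7]/[NH:2][C:3](N)=[O:5]>>[H]/N=[CH:7]/[O:5]/[C:3](N)=[N:2]/[H]`. C3 is the carbon in the middle of the urea part: it carries the oxygen O5 as a double bond, a free amino group, and the nitrogen N2. N2 keeps one hydrogen and is also joined to C7. C7 is a carbon with one hydrogen and a double bond to an outer nitrogen that bears its own hydrogen. So N2, C3 and O5 are three neighbours in a row, and C7 hangs on one end of that row.

In the product `[H]/N=[CH:7]/[O:5]/[C:3](N)=[N:2]/[H]` the same C7 group hangs on the other end. N2-C7 breaks. C7-O5 forms. Between them, N2-C3 rises to a double bond, and C3-O5 drops to a single bond. The hydrogen on N2 stays where it is. At the transition state the reacting atoms form a ring of four atoms, made of N2, C3, O5 and C7.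

What would we say with only the drawing in hand? The forecaster reasoned that the amino group on C3 pushes electron density toward O5 and makes it a better nucleophile toward C7. It reasoned that the outer nitrogen makes C7 somewhat electrophilic, so that O5 could start to bond while C7 was still attached to N2. From this the forecaster expected the new bond to run ahead of the breaking one. The forecaster thought that the two changes were strongly coupled, so the path should pass a single transition state with no intermediate. The forecaster judged the urea side to be the more stable one, so the transition state should look like the product and come late. A four-membered arrangement with several pi systems reorganising at once should be costly, and the forecaster combined that cost with the energy difference of the two sides to arrive at its barrier.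

Now we walk the path. Two conventions before any number goes on the board: what follows is electronic energy at B3LYP-D3(BJ)/def2-SVP in the gas phase wherever nothing else is named, with each barrier counted from the minimum at the reactant end of the path, and by bond order is meant the Wiberg bond order in the IAO basis, by charge the IAO charge.

We look at the gap between C7 and O5 and at the bond that still ties C7 to N2: at 1% of the stretch of the path in which the bonds change the electronic energy at B3LYP-D3(BJ)/def2-SVP in the gas phase is 13.6 kcal/mol above the minimum at the reactant end of the path, with C7-O5 at 2.48 Å (bond order 0.02), N2-C7 at 1.43 Å (1.01).

Where on this stretch is the top? In the calculation, the transition state lies at 62% of the stretch of the path in which the bonds change. On its position, the blind forecast that the transition state would be late does not hold: judged by how far the bond changes have come, the transition state is central.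

At that top C7 sits between its two partners, and at the transition state, N2-C7 and C7-O5 are about equally far along. Concerning the sequence of the two bonds, the blind forecast that C7-O5 would change before N2-C7 along the path stays open: the calculation does not settle it.

How high is the top? The path's own level gives a 63.2 kcal/mol barrier in electronic energy above the minimum at the reactant end of the path at B3LYP-D3(BJ)/def2-SVP in the gas phase. Single points on the same geometries give a 60.6 kcal/mol barrier in electronic energy above the minimum at the reactant end of the path at ωB97M-V/def2-TZVP//B3LYP-D3(BJ)/def2-SVP in the gas phase. The blind forecast of 42.0 kcal/mol for the barrier in electronic energy above the minimum at the reactant end of the path at B3LYP-D3(BJ)/def2-SVP in the gas phase came out 21.2 kcal/mol too low.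

Then we go to the product end and look at the same two distances again: at 99% of the stretch of the path in which the bonds change the electronic energy at B3LYP-D3(BJ)/def2-SVP in the gas phase is 35.4 kcal/mol above the minimum at the reactant end of the path, with C7-O5 at 1.41 Å (bond order 0.91), N2-C7 at 2.36 Å (0.04).

What remains is the shape of the whole path, and here the blind forecast that the path would run in one stage holds: along the path the bonds change in one stage.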